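The bonds to be made and broken are named by the labels of the reaction as drawn, `[CH:8]#[N+:7][CH2-:9].CN(C)/[CH:5]=[CH:4]/C#N>>CN(C)[C@H:5]1[CH:8]=[N:7][CH2:9][C@@H:4]1C#N`. The step drawn here, read from left to right, is a 1,3-dipolar cycloaddition of a nitrile ylide to an alkene.

C8-C5 and C9-C4 are the two bonds that form, and each joins an end of one molecule to an end of the other. C5-C4 drops to a single bond. No bond is drawn as breaking, and every atom of the two reactants stands in the product.

The nitrile ylide is `[CH:8]#[N+:7][CH2-:9]`. Its chain runs C8, N7, C9. C8 carries one hydrogen and a triple bond to N7; N7 bears the formal positive charge and a single bond to C9; C9 is a methylene end with the formal negative charge. The chain has no substituent beyond these hydrogens.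

The alkene is `CN(C)/[CH:5]=[CH:4]/C#N`. C5 carries one hydrogen and the dimethylamino group, attached through its nitrogen; C4 carries one hydrogen and the cyano group, attached through its carbon. These two groups are drawn trans across the double bond between C5 and C4. C8 is paired with the carbon that bears the dimethylamino group, and C9 with the carbon that bears the cyano group.

The product is `CN(C)[C@H:5]1[CH:8]=[N:7][CH2:9][C@@H:4]1C#N`. It holds a new five-membered ring of C5, C8, N7, C9 and C4, with a carbon-nitrogen double bond between C8 and N7 and no formal charges. C8 bears one hydrogen and C9 two, while C5 and C4 are now stereocentres that carry the dimethylamino and cyano groups.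

In this class two molecules meet at the saddle point; level, geometries and harmonic frequencies: B3LYP-D3(BJ)/def2-SVP, gas phase; both barriers count from the separated molecules. Vibrations keep half a quantum each even at absolute zero: the zero-point energy; its change on the way to the saddle point goes into the barrier. The barrier goes from 6.1 kcal/mol in electronic energy to 7.8 kcal/mol with zero-point energy: by +1.7 kcal/mol. 104 reactions of the class are counted: their median correction is +1.4 kcal/mol, and four of five run from +1.0 kcal/mol to +1.6 kcal/mol. Among these reactions a correction of +1.4 kcal/mol brought the electronic barrier to the one with zero-point energy, within a margin of 0.4 kcal/mol, in at least four cases in five. 6.1 kcal/mol plus 1.4 kcal/mol makes 7.5 kcal/mol; computed: 7.8 kcal/mol; the gap, 0.3 kcal/mol, lies inside the margin.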